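`C/C(N)=[C:3](N)/[C:7]([OH:6])=[CH:1]\C`

Start with the bonds that have to be made and broken, C3-C1 and C7-C3, and read them off the reaction as drawn: `C/C(N)=[C:3](N)/[C:7]([OH:6])=[CH:1]\C>>[H]/[O+:6]=[C-:7]\[CH:1](C)/[C:3](N)=C(/C)N`.

What changes in this step is this: a carbon-carbon bond forms, a carbon-carbon bond breaks, a carbon-oxygen single bond becomes a double bond and a carbon-carbon double bond becomes a single bond; the class of this step holds steps that start from one molecule, taken from a public data set and computed anew, that share one pattern of such changes with it. The class takes in which changing bonds share an atom and leaves out all else in a structure; in size the members go up to 10 non-hydrogen atoms.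

What is the starting molecule? It is one open-chain diene with a hydroxyl group, O6, on C7. C7 is double-bonded to C1, which carries one hydrogen and a methyl group. C7 is also joined to C3, and C3 carries an amino group and a double bond to an unlabelled carbon, whose own substituents are a methyl group and a second amino group. What happens at the labelled atoms? C3 leaves C7 and ends up on C1: C3-C1 forms and C7-C3 breaks. In the same step C7-O6 rises to a double bond and C7-C1 drops to a single bond. Three of the four labelled atoms, C1, C3 and C7, form a ring at the saddle point, and O6 lies outside it. And what is new in the product? C1 now bears four single bonds, to C3, C7, its methyl group and its hydrogen. C7 bears two neighbours, O6 and C1, and is drawn with a formal negative charge, and O6, with its hydrogen, is drawn with a formal positive charge.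

Counted from the minimum at the reactant end of the path: electronic energies, gas phase, geometries from B3LYP-D3(BJ)/def2-SVP throughout. 66.9 kcal/mol at M06-2X/def2-TZVP, 66.0 kcal/mol at ωB97M-V/def2-TZVP: this step's barrier moves by -0.9 kcal/mol between the two. Eight of ten of the 73 steps of its class computed alike show a move between -1.7 kcal/mol and 0.0 kcal/mol, with a median of -1.0 kcal/mol: this step lies inside that span. Take the barrier at M06-2X/def2-TZVP of a next step computed alike and add the median of its class; the barrier at ωB97M-V/def2-TZVP should lie within 1.0 kcal/mol of that: the sum lay that near in eight of ten or more of the steps counted. Left as it stands, this step's 66.9 kcal/mol at M06-2X/def2-TZVP lies 0.9 kcal/mol from its barrier at ωB97M-V/def2-TZVP; once the median is added the distance is 0.1 kcal/mol (the sum: 65.9 kcal/mol): within the allowance. The 73 steps counted include this step.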